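Student: In this step, what changes between the two sides, and what margin do I keep on a further step like it?

Tutor: Look at the groups on and beside the reacting atoms in the drawing: `C/[N+:6]([CH2-:7])=[CH:4]/[C:2](C)=O.FC(F)(F)[CH:1]=[CH2:9]>>C[N:6]1[CH2:7][C@H:1](C(F)(F)F)[CH2:9][C@H:4]1[C:2](C)=O`. The step drawn here, read from left to right, is a 1,3-dipolar cycloaddition of an azomethine ylide to an alkene. The left side holds two molecules. In the ylide, N6 carries a methyl group and a formal positive charge, and it stands between C7, a methylene carbon with a formal negative charge, and C4, to which it is double-bonded. C4 carries one hydrogen and an acetyl group, whose carbonyl carbon is C2. In the alkene, C1 carries one hydrogen and the trifluoromethyl group, and C9 is the methylene end. The right side holds one molecule, a saturated ring of five atoms, four carbons and one nitrogen, with no formal charges. C4-C9 is a new bond, and C7-C1 is a new bond. C9-C1 drops to a single bond. The double bond at N6 is gone as well. In the product, C9 stands between the ring carbons that carry the two groups, C4 with the acetyl group and C1 with the trifluoromethyl group. C1 and C4 are both stereocentres, each drawn with a defined configuration.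

Both levels are run on one set of geometries, from B3LYP-D3(BJ)/def2-SVP; a reaction energy is the difference between the separate, relaxed molecules of the two sides; the energies are electronic, in the gas phase. The reaction energy of this step is -55.4 kcal/mol at M06-2X/def2-TZVP, -59.1 kcal/mol at ωB97M-V/def2-TZVP; that is a shift of -3.7 kcal/mol. For this class (449 counted steps), shifts run from -5.3 kcal/mol to -3.6 kcal/mol in eight cases of ten, with a median of -4.5 kcal/mol; among those counted, this step lies inside that span. With a further step of this class in hand, the reaction energy at ωB97M-V/def2-TZVP is estimated as the one at M06-2X/def2-TZVP less 4.5 kcal/mol, usually to within 0.9 kcal/mol (how far the span above reaches from its median); it is the shift's spread that the margin measures: how near either level comes to the true value is another matter. This step by the rule: -55.4 kcal/mol less 4.5 kcal/mol comes to -59.9 kcal/mol; the calculation at ωB97M-V/def2-TZVP has -59.1 kcal/mol; the difference, 0.8 kcal/mol, is inside the margin.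

How often such an estimate holds was counted on some computed cases of the class; for further cases it may hold less often.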